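`CC(C)[C:7](=[O:1])[CH:9]=[C:8]=[O:6].[CH2:5]=[O:10]>>CC(C)[C:7]1=[CH:9][C:8](=[O:6])[O:10][CH2:5][O:1]1`

`FC(F)(F)[C:7]([CH:9]=[C:8]=[O:6])=[O:1].[CH2:5]=[O:10]>>FC(F)(F)[C:7]1=[CH:9][C:8](=[O:6])[O:10][CH2:5][O:1]1`

Taken from left to right as drawn, the one reaction is a [4+2] cycloaddition of an alpha-oxoketene with a carbonyl compound to a 1,3-dioxin-4-one and so is the other.

One group separates the two structures: the isopropyl group of the isopropyl member is a trifluoromethyl group in the trifluoromethyl member. Left-hand side, for each member: two separate molecules. One is the alpha-oxoketene, with O1 double-bonded to C7, C7 singly bonded to C9, and C9 double-bonded to C8, which carries O6. The other is formaldehyde, C5 double-bonded to O10, and this partner is the same in both members. Right-hand side, for each member: a single molecule with a six-membered ring. Reading round that ring gives O1, C5, O10, C8, C9, C7. The bond changes are the same in both members. Two bonds form: O1-C5 and C8-O10. C7-C9 rises to a double bond. O1-C7 drops to a single bond, and so do C9-C8 and C5-O10; those three double bonds are gone, and no bond is lost outright. The changed group sits on C7 on both sides, so it stands directly on an atom whose bonds change. On the left-hand side C7 is the carbonyl carbon; on the right-hand side it is the ring carbon between O1 and C9, next to O1, one end of the new O1-C5 bond.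

Only the level changes; the reaction energies stay electronic and in the gas phase; the structures of reactants and products were optimised once, at B3LYP-D3(BJ)/def2-SVP, and both levels use them; for both members the reaction energy is taken between the separate, relaxed molecules of the two sides, right-hand side less left-hand side; lower means further towards the negative; at 1.0 kcal/mol or less apart, two reaction energies are too close to call.

At B3LYP-D3(BJ)/def2-SVP the isopropyl member shows a reaction energy of -36.9 kcal/mol, the trifluoromethyl member one of -35.2 kcal/mol: the isopropyl member is lower in reaction energy by 1.7 kcal/mol.

At ωB97M-V/def2-TZVP, -36.0 kcal/mol is computed as the reaction energy of the isopropyl member, -34.1 kcal/mol as that of the trifluoromethyl member; the difference comes to 1.9 kcal/mol, and the lower value belongs to the isopropyl member.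

Run the trifluoromethyl member's reaction forwards and the isopropyl member's backwards, on paper: the energy of that exchange is the trifluoromethyl member's reaction energy less the isopropyl member's.

The step from B3LYP-D3(BJ)/def2-SVP to ωB97M-V/def2-TZVP changes the reaction energy of the isopropyl member by +0.9 kcal/mol and that of the trifluoromethyl member by +1.1 kcal/mol: the difference goes from +1.7 kcal/mol to +1.9 kcal/mol, a change of 0.2 kcal/mol.

For this class the count runs over 824 pairs, which draw on 468 reactions: the median shift of a reaction energy is 1.3 kcal/mol in size, the median change of a difference 0.6 kcal/mol; eight in ten differences change by 1.4 kcal/mol or less; ranking is possible at B3LYP-D3(BJ)/def2-SVP for 551 pairs: at ωB97M-V/def2-TZVP the ranking comes out the same in 472, opposite in 1, too close to call in 78; this pair was itself counted.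

On a further pair from this class, take the difference as it stands at B3LYP-D3(BJ)/def2-SVP and use that value at ωB97M-V/def2-TZVP: eight pairs out of ten stay within 1.4 kcal/mol; of the 551 ranked pairs the ranking survives in 472; for a single reaction energy the median shift is 1.3 kcal/mol, two times the difference's 0.6 kcal/mol or more; the counts compare one setting with the other and give no verdict on either level.

The rule, applied to this pair, misses by 0.2 kcal/mol, within the 1.4 kcal/mol allowed; the ranking is the same both times: the isopropyl member lies lower at B3LYP-D3(BJ)/def2-SVP and at ωB97M-V/def2-TZVP.

How often such an estimate holds was counted on some computed cases of the class; for further cases it may hold less often.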